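Which bonds change in the step drawn below, and where does its barrier stand among steps of its class?

In the reactant `CC[S:8]([CH2:2][CH3:1])=[N:3]C(=O)c1cccc(Cl)c1`, the sulfur S8 carries two ethyl groups and a double bond to N3. The nitrogen N3 bears a benzoyl group, with chlorine at the meta position of the benzene ring, and it carries no hydrogen. The reaction as drawn is `CC[S:8]([CH2:2][CH3:1])=[N:3]C(=O)c1cccc(Cl)c1>>[CH2:1]=[CH2:2].CC[S:8][NH:3]C(=O)c1cccc(Cl)c1`. As drawn, from left to right, this step is a syn elimination of a sulfilimine over five centres, the nitrogen taking the beta hydrogen, giving an alkene and a sulfenamide.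

One ethyl group takes part: its methylene carbon C2 stands on S8, and its methyl carbon C1, next to C2, carries H1, one of three hydrogens there. The five centres are H1, C1, C2, S8 and N3, with N3 attached to S8. Two bonds break, H1-C1 and C2-S8, and one forms, H1-N3. C1-C2 rises to a double bond, and this pair of carbons leaves as ethene, `[CH2:1]=[CH2:2]`, in which C1 and C2 each bear two hydrogens. The other product, `CC[S:8][NH:3]C(=O)c1cccc(Cl)c1`, is new in two respects: N3 now bears the former H1, and its bond to S8 is drawn single. S8 now bears one ethyl group and N3.

Electronic energies in the gas phase, barriers from the reactant at its lowest located minimum; both levels on geometries from B3LYP-D3(BJ)/def2-SVP. +11.3 kcal/mol: by so much this step's barrier moves from B3LYP-D3(BJ)/def2-SVP, 25.6 kcal/mol, to ωB97M-V/def2-TZVP, 36.9 kcal/mol. In its class the 95 steps computed alike have a median move of +11.3 kcal/mol; eight of ten are found in the span from +9.9 kcal/mol to +12.2 kcal/mol: this step lies inside that span. What to allow for on a next step of this class computed alike: 1.4 kcal/mol around the barrier at B3LYP-D3(BJ)/def2-SVP with the class's median added, as in eight of ten or more of these steps. Left as they are, this step's two barriers are 11.3 kcal/mol apart; the sum comes to 36.9 kcal/mol with the median, 0.0 kcal/mol away: within the allowance. This step belongs to the 95 steps counted.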